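`CC(C)C/[C:2](C)=[S+:7]/[O-:1].FC(F)(F)[C:5]#[CH:6]`

Which alkyne carbon ends up on C2 when these two molecules add to each other, and what barrier does each way round have?

Let us begin with the drawings alone. One molecule is `CC(C)C/[C:2](C)=[S+:7]/[O-:1]`. C2 carries a methyl group and an isobutyl group and is double-bonded to S7. S7 is bonded to O1 and bears a formal plus charge, and the formal minus charge sits on O1. The other molecule is `FC(F)(F)[C:5]#[CH:6]`. C5 bears the trifluoromethyl group, C6 bears a hydrogen, and the two are joined by a triple bond. So the reacting ends of the sulfur compound are C2 and O1, and the two ends of the triple bond differ. That gives a fork with two branches.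

On the substituted carbon at carbon path, C2-C5 forms and O1-C6 forms, as in `CC(C)C/[C:2](C)=[S+:7]/[O-:1].FC(F)(F)[C:5]#[CH:6]>>CC(C)C[C@@:2]1(C)[S:7][O:1][CH:6]=[C:5]1C(F)(F)F`. Its product is `CC(C)C[C@@:2]1(C)[S:7][O:1][CH:6]=[C:5]1C(F)(F)F`. On the substituted carbon at oxygen path, C2-C6 forms and O1-C5 forms, as in `CC(C)C/[C:2](C)=[S+:7]/[O-:1].FC(F)(F)[C:5]#[CH:6]>>CC(C)C[C@:2]1(C)[S:7][O:1][C:5](C(F)(F)F)=[CH:6]1`. Its product is `CC(C)C[C@@:2]1(C)[CH:6]=[C:5](C(F)(F)F)[O:1][S:7]1`. Each product is a five-membered ring of C2, S7, O1 and the two alkyne carbons. On both branches C2-S7 drops to a single bond, and the triple bond between C5 and C6 drops to a double bond.

What would the structures alone suggest? The forecaster reasoned that the trifluoromethyl group would pull density out of the triple bond. It expected the unoccupied orbital of the alkyne to be concentrated on C6. The forecaster thought that C2 would act as the nucleophilic end, with its two alkyl groups pushing density into the dipole, a premise that is probably mistaken, as the nucleophilic end of such a dipole is usually the oxygen. On that premise, the forecaster pictured C2 reaching toward C6 and the charge then building on C5 next to the trifluoromethyl group. It expected O1 to capture that charge. The forecaster argued that pairing C2 with C5 would force two substituted centres together. The forecaster expected that the substituted carbon at oxygen path would have the lower barrier, and that a definite gap would separate the two.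

Barriers are counted from the separated molecules; unless something else is named they are given in electronic energy, in the gas phase, at ωB97M-V/def2-TZVP//B3LYP-D3(BJ)/def2-SVP. Concerning the order of the two paths, the blind forecast that the substituted carbon at oxygen path would have the lower barrier does not hold: the barrier in electronic energy above the separated molecules at ωB97M-V/def2-TZVP//B3LYP-D3(BJ)/def2-SVP in the gas phase on the substituted carbon at carbon path, 19.1 kcal/mol, is lower than that on the substituted carbon at oxygen path, 21.8 kcal/mol. The blind forecast of 3.0 kcal/mol for the gap by which the substituted carbon at oxygen path would lie below the other, both barriers taken in electronic energy above the separated molecules at ωB97M-V/def2-TZVP//B3LYP-D3(BJ)/def2-SVP in the gas phase, came out 5.7 kcal/mol too large.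

Now let us walk to each transition state, where the reacting atoms form a ring of five atoms on both branches. As for how far a bond has come, bond orders are Wiberg bond orders in the IAO basis, at B3LYP-D3(BJ)/def2-SVP. The optimised saddle point of the first branch has 2.40 Å for C2-C5 and 1.98 Å for O1-C6 at the transition state of the substituted carbon at carbon path. C2-C5 stands at 27% of its change in bond order, and O1-C6 stands at 33% of its change in bond order. The saddle point of the second branch has 2.25 Å for C2-C6 and 2.10 Å for O1-C5 at the transition state of the substituted carbon at oxygen path. C2-C6 stands at 33% of its change in bond order, and O1-C5 stands at 28% of its change in bond order. The transition state is early in both paths.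

Setting the two saddle points side by side, the barrier in electronic energy above the separated molecules at ωB97M-V/def2-TZVP//B3LYP-D3(BJ)/def2-SVP in the gas phase of the substituted carbon at carbon path lies 2.7 kcal/mol below that of the substituted carbon at oxygen path. In the calculation, the substituted carbon at carbon path is favoured over the substituted carbon at oxygen path, of the paths computed.

Turning to the two ring products, the reaction energy in electronic energy between the separate, relaxed molecules of the two sides at ωB97M-V/def2-TZVP//B3LYP-D3(BJ)/def2-SVP in the gas phase on the substituted carbon at carbon path, -54.2 kcal/mol, is lower than that on the substituted carbon at oxygen path, -51.5 kcal/mol.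

Last comes the level used for the geometries: the barrier in electronic energy above the separated molecules at B3LYP-D3(BJ)/def2-SVP in the gas phase on the substituted carbon at carbon path, 8.2 kcal/mol, is lower than that on the substituted carbon at oxygen path, 12.3 kcal/mol.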